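Let us read the board from left to right: `CC[N-:3]/[N+:1](C)=[N:6]/C.C[C:2]#[C:4]Br>>CC[N:3]1[N:1](C)[N:6](C)[C:4](Br)=[C:2]1C`. N3 carries an ethyl group and a formal negative charge. N1, next to it, carries a methyl group and a formal positive charge, and N6 carries a methyl group. On the other partner, C2 bears a methyl group and C4 bears a bromine. The step drawn here, read from left to right, is a 1,3-dipolar cycloaddition of an azimine to an alkyne. N6-C4 and N3-C2 are the two bonds that form, and N6-N1 drops to a single bond. C4-C2 is drawn triple on the left and double on the right. The product holds a ring of five atoms, three of them nitrogen.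

What should we make of this from the drawing alone? The forecaster reasoned that the alkyl groups push electron density into the nitrogen chain. It judged the dipole to be high in energy. It expected the bromine to lower the pi system of the alkyne somewhat. The forecaster concluded that the dipole should react readily with this partner. For the reaction energy, the forecaster reasoned that the high energy of the dipole should make the step run steeply downhill. It also expected lone-pair repulsion along the nitrogen chain to take some of that back.

Now we need energies. What follows is electronic energy at ωB97M-V/def2-TZVP on geometries from B3LYP-D3(BJ)/def2-SVP in the gas phase wherever nothing else is named, with each barrier counted from the separated molecules. How high is the climb? The calculation arrives at a barrier of 17.3 kcal/mol in electronic energy above the separated molecules at ωB97M-V/def2-TZVP//B3LYP-D3(BJ)/def2-SVP in the gas phase. The blind forecast of 17.0 kcal/mol for the barrier in electronic energy above the separated molecules at ωB97M-V/def2-TZVP//B3LYP-D3(BJ)/def2-SVP in the gas phase was 0.3 kcal/mol too low, which counts as a hit.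

That is one way of quoting this saddle point, so let us walk along the kinds of energy. One rung on, we reach a barrier of 18.6 kcal/mol in electronic energy with zero-point energy above the separated molecules at ωB97M-V/def2-TZVP//B3LYP-D3(BJ)/def2-SVP in the gas phase. The next rung is a barrier of 18.2 kcal/mol in enthalpy above the separated molecules at ωB97M-V/def2-TZVP//B3LYP-D3(BJ)/def2-SVP in the gas phase. The free energy of activation is the gap in free energy between the saddle point and the separated molecules, the quantity on which a rate constant depends. Here we write a barrier of 30.4 kcal/mol in free energy (harmonic, 1 atm) above the separated molecules at ωB97M-V/def2-TZVP//B3LYP-D3(BJ)/def2-SVP in the gas phase. The low modes come next, with a barrier of 31.0 kcal/mol in free energy (low modes after Grimme, 1 atm) above the separated molecules at ωB97M-V/def2-TZVP//B3LYP-D3(BJ)/def2-SVP in the gas phase. Then the standard state, with a barrier of 28.5 kcal/mol in free energy (harmonic, 1 M) above the separated molecules at ωB97M-V/def2-TZVP//B3LYP-D3(BJ)/def2-SVP in the gas phase. The last combination is a barrier of 29.1 kcal/mol in free energy (low modes after Grimme, 1 M) above the separated molecules at ωB97M-V/def2-TZVP//B3LYP-D3(BJ)/def2-SVP in the gas phase.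

Now we turn to the method. Keeping the structures of the saddle point and of the minima on both sides as B3LYP-D3(BJ)/def2-SVP gave them, the barrier in electronic energy above the separated molecules in the gas phase is 12.7 kcal/mol at B3LYP-D3(BJ)/def2-SVP, 16.5 kcal/mol at B3LYP-D3(BJ)/def2-TZVP, 12.3 kcal/mol at PBE0-D3(BJ)/def2-SVP, 15.8 kcal/mol at PBE0-D3(BJ)/def2-TZVP and 17.3 kcal/mol at ωB97M-V/def2-TZVP. Staying with one functional, set against B3LYP-D3(BJ)/def2-SVP, B3LYP-D3(BJ)/def2-TZVP//B3LYP-D3(BJ)/def2-SVP raises the barrier, counted from the separated molecules, by 3.8 kcal/mol, both in electronic energy in the gas phase. Changing the functional alone, set against B3LYP-D3(BJ)/def2-SVP, PBE0-D3(BJ)/def2-SVP//B3LYP-D3(BJ)/def2-SVP moves the barrier, counted from the separated molecules, by 0.4 kcal/mol, which counts as about the same, both in electronic energy in the gas phase. Changing both, set against B3LYP-D3(BJ)/def2-SVP, PBE0-D3(BJ)/def2-TZVP//B3LYP-D3(BJ)/def2-SVP raises the barrier, counted from the separated molecules, by 3.1 kcal/mol, both in electronic energy in the gas phase.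

Where does the step lead? The path ends with a reaction energy of -48.4 kcal/mol in electronic energy between the minima at the two ends of the path at ωB97M-V/def2-TZVP//B3LYP-D3(BJ)/def2-SVP in the gas phase. The same path carries a reaction energy of -45.7 kcal/mol in electronic energy between the minima at the two ends of the path at B3LYP-D3(BJ)/def2-SVP in the gas phase. The whole step comes to a reaction energy of -59.3 kcal/mol in electronic energy between the separate, relaxed molecules of the two sides at ωB97M-V/def2-TZVP//B3LYP-D3(BJ)/def2-SVP in the gas phase. The blind forecast of -40.0 kcal/mol for the reaction energy in electronic energy between the separate, relaxed molecules of the two sides at ωB97M-V/def2-TZVP//B3LYP-D3(BJ)/def2-SVP in the gas phase was 19.3 kcal/mol too high.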